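Before anything is claimed, what actually sits on the reacting atoms? The step as drawn is `C1CO[B:1]([CH2:2][C:4]#[CH:6])O1.CC(C)[CH:9]=[O:7]>>CC(C)[C@@H:9]([CH:6]=[C:4]=[CH2:2])[O:7][B:1]1OCCO1`. On the left, B1 stands in a ring of five atoms, bonded to two ring oxygens, and its third bond goes to the methylene carbon C2. C2 is joined to C4, and a triple bond links C4 to C6, which carries one hydrogen. In the partner, C9 bears a hydrogen and an isopropyl group and is double-bonded to O7. The step drawn here, read from left to right, is a propargylboration of an aldehyde, in which the far end of the triple bond takes the carbonyl carbon over a ring of six.

What must change to reach the right-hand side? C6-C9 forms, B1-O7 forms and C2-B1 breaks. The drawing also demands that C4-C2 rises to a double bond, that C6-C4 goes from triple to double, and that O7-C9 drops to a single bond. None of this gives a height, and a sceptic asks for one. The saddle point and the minima on both sides were optimised at B3LYP-D3(BJ)/def2-SVP, and at that saddle point the reacting atoms form a ring of six atoms. How high does it stand, and how much does that figure depend on the level used?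

Unless something else is named, an energy here is an electronic energy at B3LYP-D3(BJ)/def2-SVP in the gas phase and a barrier is counted from the separated molecules. For the saddle point, the calculation gives a 2.3 kcal/mol barrier above the separated molecules, in electronic energy at B3LYP-D3(BJ)/def2-SVP in the gas phase. The step as a whole carries a -45.8 kcal/mol reaction energy between the separate, relaxed molecules of the two sides, in electronic energy at B3LYP-D3(BJ)/def2-SVP in the gas phase.

Now keep the optimised structures and change the basis set alone: what does B3LYP-D3(BJ)/def2-TZVP say? The single points yield a 7.5 kcal/mol barrier above the separated molecules, in electronic energy at B3LYP-D3(BJ)/def2-TZVP//B3LYP-D3(BJ)/def2-SVP in the gas phase. In electronic energy in the gas phase, the change from B3LYP-D3(BJ)/def2-SVP to B3LYP-D3(BJ)/def2-TZVP//B3LYP-D3(BJ)/def2-SVP raises the barrier, counted from the separated molecules, by 5.2 kcal/mol. For the two sides of the step there stands a -41.1 kcal/mol reaction energy between the separate, relaxed molecules of the two sides, in electronic energy at B3LYP-D3(BJ)/def2-TZVP//B3LYP-D3(BJ)/def2-SVP in the gas phase.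

What remains to ask of M06-2X/6-311+G(d,p), a level with another functional and another basis set? Its single points on the same structures come to a 5.7 kcal/mol barrier above the separated molecules, in electronic energy at M06-2X/6-311+G(d,p)//B3LYP-D3(BJ)/def2-SVP in the gas phase. The two sides of the step stand at a -43.0 kcal/mol reaction energy between the separate, relaxed molecules of the two sides, in electronic energy at M06-2X/6-311+G(d,p)//B3LYP-D3(BJ)/def2-SVP in the gas phase. In electronic energy in the gas phase, the change from B3LYP-D3(BJ)/def2-SVP to M06-2X/6-311+G(d,p)//B3LYP-D3(BJ)/def2-SVP raises the barrier, counted from the separated molecules, by 3.4 kcal/mol.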